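Which atoms of the two molecules in this step become bonded, and which other bonds differ between the two sides as drawn?

The step as drawn is `CC(C)O[C:4](=[O:1])[CH:6]=[C:7]=[O:10].C[C:3]#[CH:5]>>CC(C)O[c:4]1[o:1][c:3](C)[cH:5][c:7](=[O:10])[cH:6]1`. As drawn, from left to right, this step is a [4+2] cycloaddition of an alpha-oxoketene with an alkyne to a 4H-pyran-4-one.

The left side holds two molecules. One carries an isopropyl ester group, and O1 is the carbonyl oxygen of that group. Its carbonyl carbon C4 is joined through C6, which bears one hydrogen, to the ketene carbon C7, and O10 is the oxygen of the ketene. The other molecule is propyne: C3 carries the methyl group and C5 the terminal hydrogen. The right side holds one molecule, a six-membered ring with one ring oxygen, O1, with the isopropoxy group on C4, the methyl group on C3 and a carbonyl group at C7. Two bonds are new on the product side. O1-C3 forms between the ester's carbonyl oxygen and the methyl-bearing alkyne carbon. C7-C5 forms between the ketene carbon and the alkyne carbon that bears hydrogen. No link between two atoms is gone. O1-C4 drops to a single bond, and C6-C7 drops to a single bond. C3-C5 drops to a double bond, and C4-C6 rises to a double bond.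

Everything here is at B3LYP-D3(BJ)/def2-SVP in the gas phase, the geometries and harmonic frequencies too; the class is one in which two molecules become one; both reaction energies are taken between the separate, relaxed molecules of the two sides, the reactant side's energy being taken off the product side's. In electronic energy the reaction energy is -49.2 kcal/mol, with zero-point energy -43.8 kcal/mol: this step's correction comes to +5.4 kcal/mol. Zero-point energy is what vibrations hold even at absolute zero; two molecules end as one, so free motion has turned into further vibrations, and the product side holds more zero-point energy. Over all 22,029 computed steps in which two molecules become one, whatever their class, none larger than 28 non-hydrogen atoms, +4.5 kcal/mol is the median correction, and from +3.4 kcal/mol to +5.6 kcal/mol lie four in five; where no class is known, add 4.5 kcal/mol to the electronic reaction energy and keep a margin of 1.1 kcal/mol. That count is mostly of cycloadditions, though, and a whole class of any kind can lie outside its margin. In this one class 277 steps are counted: median correction +5.6 kcal/mol, four fifths of them between +5.1 kcal/mol and +6.2 kcal/mol; this step's own correction lies inside that range. To estimate the reaction energy with zero-point energy of a further step of this class, add 5.6 kcal/mol to its electronic reaction energy and allow 0.6 kcal/mol, as far as that range reaches from the median; it is the correction's spread that the margin measures: how accurate the reaction energy is at this level is another matter. Here the rule by the count of molecules yields -44.7 kcal/mol and the calculation -43.8 kcal/mol: a gap of 0.9 kcal/mol, inside that rule's margin of 1.1 kcal/mol. The class's rule, worked likewise: -49.2 kcal/mol plus 5.6 kcal/mol gives -43.6 kcal/mol, 0.2 kcal/mol from the computed -43.8 kcal/mol, inside the class's margin of 0.6 kcal/mol; here the class's rule comes nearer.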